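Start with what is drawn. The ethyl member is `CC/[CH:6]=[N+:5](\C)[CH2-:4].C[C:9](CC#N)=[CH2:3]>>CC[C@@H:6]1[N:5](C)[CH2:4][C@@:9](C)(CC#N)[CH2:3]1` and the vinyl member is `C=C/[CH:6]=[N+:5](\C)[CH2-:4].C[C:9](CC#N)=[CH2:3]>>C=C[C@H:6]1[N:5](C)[CH2:4][C@:9](C)(CC#N)[CH2:3]1`. The dipole in each has N5 in the middle, carrying a methyl group, with a bare methylene end at C4 and a substituted end at C6. The other partner is the same in both, `C[C:9](CC#N)=[CH2:3]`: C3 is a bare methylene end, and C9 carries a methyl group and a cyanomethyl arm. Two bonds form, C6-C3 and C4-C9, and they close a ring of five atoms: C6, N5, C4, C9 and C3. The drawn double bonds C6-N5 and C3-C9 each drop to a single bond. The one change is the group on C6: ethyl in one member, vinyl in the other. That group sits directly on a reacting atom, one end of the new bond C6-C3.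

From these structures the forecaster reasoned that the vinyl group would conjugate with the ylide and spread its charge over a longer system. That conjugation should stabilize the dipole before any bond forms. Part of that stabilization should then be lost as C6 pyramidalizes on the way to the transition state. The ethyl group was expected to do little to the electronic character of the ylide. The forecaster concluded that the vinyl ylide would start from a deeper well, and that its barrier would sit above the ethyl one by a small but real margin.

What follows is electronic energy at ωB97M-V/def2-TZVP on geometries from B3LYP-D3(BJ)/def2-SVP in the gas phase, with each barrier counted from the separated molecules, wherever nothing else is named. Turning to the sign of the effect: the blind forecast that the ethyl member would have the lower barrier holds: the barrier in electronic energy above the separated molecules at ωB97M-V/def2-TZVP//B3LYP-D3(BJ)/def2-SVP in the gas phase for the ethyl member, -4.4 kcal/mol, is lower than that for the vinyl member, -0.3 kcal/mol. And for its size, the blind forecast of 1.5 kcal/mol for the gap by which the ethyl member would lie below the other, both barriers taken in electronic energy above the separated molecules at ωB97M-V/def2-TZVP//B3LYP-D3(BJ)/def2-SVP in the gas phase, came out 2.6 kcal/mol too small. Stated from one member to the other, the barrier in electronic energy above the separated molecules at ωB97M-V/def2-TZVP//B3LYP-D3(BJ)/def2-SVP in the gas phase of the ethyl member lies 4.1 kcal/mol below that of the vinyl member. For comparison, the barrier in electronic energy above the separated molecules at B3LYP-D3(BJ)/def2-SVP in the gas phase for the ethyl member, -7.1 kcal/mol, is lower than that for the vinyl member, -2.7 kcal/mol.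

Now the transition states, one bond at a time. The bond to ask about is C6-C3, at the atom carrying the change: C6-C3 at the transition state of the ethyl member, 2.53 Å, is longer than that bond at the transition state of the vinyl member, 2.44 Å. Then comes C4-C9, at the methylene end of the dipole: C4-C9 at the transition state of the ethyl member, 2.59 Å, is longer than that bond at the transition state of the vinyl member, 2.39 Å. Inside each member the two new bonds can be set beside each other: C4-C9 at the transition state of the ethyl member, 2.59 Å, is longer than C6-C3, 2.53 Å, and C6-C3 at the transition state of the vinyl member, 2.44 Å, is longer than C4-C9, 2.39 Å.

How evenly do the two bonds change? For this and for the charges, the bond orders are of Wiberg's kind, in the IAO basis and the charges are IAO charges, at B3LYP-D3(BJ)/def2-SVP. At the transition state of the ethyl member, C6-C3 and C4-C9 are about equally far along, and at the transition state of the vinyl member, C4-C9 and C6-C3 are about equally far along. The transition state is early in both members. As for where the step ends, the reaction energy in electronic energy between the separate, relaxed molecules of the two sides at ωB97M-V/def2-TZVP//B3LYP-D3(BJ)/def2-SVP in the gas phase for the ethyl member, -79.1 kcal/mol, is lower than that for the vinyl member, -70.4 kcal/mol.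

Now the charges on the reacting atoms. For the two alkene carbons, the two members are about the same in the charge on C3 and the charge on C9, all at the transition state. On the dipole side, the atom to look at is the methylene end: the charge on C4 at the transition state of the ethyl member, -0.34 e, is more negative than that at the transition state of the vinyl member, -0.28 e.

Does the charge on C4 go along with the barrier here?

In this pair the lower barrier in electronic energy above the separated molecules at ωB97M-V/def2-TZVP//B3LYP-D3(BJ)/def2-SVP in the gas phase goes with the more negative charge on C4 at the transition state.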